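The bonds to be made and broken are read from this reaction: `C[c:1]1[n:5][n:6][cH:11][n:9][n:4]1.CC[C:7](C)=[CH2:2]>>CC[C@@:7]1(C)[C@:1]2(C)[N:5]=[N:6][C@@H:11]([N:9]=[N:4]2)[CH2:2]1`.

The step drawn here, read from left to right, is a Diels-Alder reaction of an azine with an alkene.

Two bonds have to be made: C1-C7 and C11-C2, both new carbon-carbon bonds. None is broken outright; the other seven bonds that change keep their atoms and change order.

The azine, `C[c:1]1[n:5][n:6][cH:11][n:9][n:4]1`, is a six-membered ring of four nitrogens and two carbons, running C1, N5, N6, C11, N9, N4 and back to C1. Two nitrogens separate C1 and C11 in either direction round the ring. C1 carries a methyl group and C11 carries a hydrogen.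

The alkene, `[CH2:2]=[C:7](C)CC`, has its double bond between C7 and C2. C2 is a methylene end with two hydrogens. C7 bears a methyl group and an ethyl group, and no hydrogen. The pairing as drawn puts C7 on C1, the ring carbon with the methyl group, and C2 on C11, the ring carbon with the hydrogen.

In the alkene, C7-C2 drops to a single bond. In the azine ring, C1-N4, C1-N5, N9-C11 and N6-C11 each drops to a single bond, while N4-N9 rises to a double bond and N5-N6 rises to a double bond.

The product, `CC[C@:7]1(C)[CH2:2][C@H:11]2[N:6]=[N:5][C@:1]1(C)[N:4]=[N:9]2`, is bicyclic: C1 and C11 are now bridgeheads, linked by three bridges of two atoms each, two of them pairs of doubly bonded nitrogens and the third the carbon pair C7 and C2. C1 now bears its methyl group, two nitrogens and C7; C11 bears its hydrogen, two nitrogens and C2. C7 holds methyl, ethyl, C1 and C2, and C2 keeps its two hydrogens.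

The geometries come from B3LYP-D3(BJ)/def2-SVP; the barriers, electronic energies in the gas phase, count from the separated molecules.

From B3LYP/def2-SVP to B3LYP-D3(BJ)/def2-SVP this step's barrier goes from 21.7 kcal/mol to 10.4 kcal/mol: by -11.3 kcal/mol.

Over 221 steps of the class, computed alike, that change has a median of -10.9 kcal/mol; its middle eight tenths run from -12.2 kcal/mol to -9.5 kcal/mol: this step lies inside that span.

For a next step of this class computed alike: add the class's median to the barrier at B3LYP/def2-SVP and allow for 1.4 kcal/mol: so near the sum came to the barrier at B3LYP-D3(BJ)/def2-SVP in eight of ten or more of these steps.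

Tried on this step: 10.8 kcal/mol expected, 10.4 kcal/mol found at B3LYP-D3(BJ)/def2-SVP: off by 0.4 kcal/mol, inside the allowance.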